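The structures as drawn already say which groups flank the reacting atoms: `Fc1ccc([N:1]=[N+:2]=[N-:4])cc1.C[C:8]#[C:3]c1ccccn1>>C[c:8]1[n:1](-c2ccc(F)cc2)[n:2][n:4][c:3]1-c1ccccn1`. In the azide, N1 carries a fluorophenyl ring with the fluorine para to the nitrogen, and N4 is the terminal atom. In the alkyne, C8 carries a methyl group and C3 carries a pyridyl ring, joined through the carbon next to the ring nitrogen.

As drawn, from left to right, this step is a 1,3-dipolar cycloaddition of an azide to an alkyne. Two new bonds form, N1-C8 and N4-C3. The product `Cc1c(-c2ccccn2)nnn1-c1ccc(F)cc1` has a five-membered triazole ring.

The forecaster reasoned that the aryl azide was a modest dipole and that the alkyne was fairly unactivated, so the barrier should be high. It reasoned that the pyridyl ring should pull some electron density from the triple bond and help N4 attack C3, mistaking C3 for the electrophilic carbon, which with such an acceptor is the far one, C8. The forecaster judged the fluorine a weak perturbation. The forecaster concluded that the barrier should lie slightly below that of an unsubstituted internal alkyne. The forecaster argued that trading one carbon-carbon pi bond and the azide's pi system for two new bonds and a very stable ring should release much energy. It expected the conjugation of the pyridyl group to add a little.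

Every quoted height needs a reference. Unless something else is named, barriers are counted from the separated molecules and given in electronic energy, in the gas phase, at ωB97M-V/def2-TZVP//B3LYP-D3(BJ)/def2-SVP. The calculation finds a 20.7 kcal/mol barrier above the separated molecules, in electronic energy at ωB97M-V/def2-TZVP//B3LYP-D3(BJ)/def2-SVP in the gas phase. The blind forecast of 26.0 kcal/mol for the barrier in electronic energy above the separated molecules at ωB97M-V/def2-TZVP//B3LYP-D3(BJ)/def2-SVP in the gas phase lies 5.3 kcal/mol over the calculated value.

That figure is one of several for the same saddle point. Zero-point energy is the vibrational energy that a molecule keeps even in its lowest state. With that term included, the saddle point stands at a 21.4 kcal/mol barrier above the separated molecules, in electronic energy with zero-point energy at ωB97M-V/def2-TZVP//B3LYP-D3(BJ)/def2-SVP in the gas phase. Enthalpy comes next, with a 21.0 kcal/mol barrier above the separated molecules, in enthalpy at ωB97M-V/def2-TZVP//B3LYP-D3(BJ)/def2-SVP in the gas phase. Free energy follows, with a 34.6 kcal/mol barrier above the separated molecules, in free energy (harmonic, 1 atm) at ωB97M-V/def2-TZVP//B3LYP-D3(BJ)/def2-SVP in the gas phase. Going from electronic energy to free energy (harmonic, 1 atm) at B3LYP-D3(BJ)/def2-SVP in the gas phase raises the barrier, counted from the separated molecules, by 13.9 kcal/mol. The treatment of the low modes enters with a 35.7 kcal/mol barrier above the separated molecules, in free energy (low modes after Grimme, 1 atm) at ωB97M-V/def2-TZVP//B3LYP-D3(BJ)/def2-SVP in the gas phase. The standard state comes next, with a 32.7 kcal/mol barrier above the separated molecules, in free energy (harmonic, 1 M) at ωB97M-V/def2-TZVP//B3LYP-D3(BJ)/def2-SVP in the gas phase. The calculation closes this series at a 33.8 kcal/mol barrier above the separated molecules, in free energy (low modes after Grimme, 1 M) at ωB97M-V/def2-TZVP//B3LYP-D3(BJ)/def2-SVP in the gas phase.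

The geometries now stay as they are while the method changes. On the geometries optimised at B3LYP-D3(BJ)/def2-SVP, the saddle point's and those of the minima on both sides, the barrier in electronic energy above the separated molecules in the gas phase comes to 14.8 kcal/mol at B3LYP-D3(BJ)/def2-SVP, 20.8 kcal/mol at B3LYP/6-31G(d), 20.4 kcal/mol at ωB97X-D/6-311+G(d,p), 23.0 kcal/mol at ωB97X-D/def2-TZVP and 20.7 kcal/mol at ωB97M-V/def2-TZVP. Compared one at a time, the values separate as follows. First, set against B3LYP-D3(BJ)/def2-SVP, B3LYP/6-31G(d)//B3LYP-D3(BJ)/def2-SVP raises the barrier, counted from the separated molecules, by 6.0 kcal/mol; both barriers are in electronic energy in the gas phase. Next, set against B3LYP-D3(BJ)/def2-SVP, ωB97X-D/6-311+G(d,p)//B3LYP-D3(BJ)/def2-SVP raises the barrier, counted from the separated molecules, by 5.6 kcal/mol; both barriers are in electronic energy in the gas phase. Last, set against B3LYP-D3(BJ)/def2-SVP, ωB97X-D/def2-TZVP//B3LYP-D3(BJ)/def2-SVP raises the barrier, counted from the separated molecules, by 8.2 kcal/mol; both barriers are in electronic energy in the gas phase.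

Beyond the saddle point lies the triazole. The path ends with a reaction energy of -69.2 kcal/mol between the minima at the two ends of the path, in electronic energy at ωB97M-V/def2-TZVP//B3LYP-D3(BJ)/def2-SVP in the gas phase. The same path shows a reaction energy of -66.6 kcal/mol between the minima at the two ends of the path, in electronic energy at B3LYP-D3(BJ)/def2-SVP in the gas phase. The separated species give a reaction energy of -75.2 kcal/mol between the separate, relaxed molecules of the two sides, in electronic energy at ωB97M-V/def2-TZVP//B3LYP-D3(BJ)/def2-SVP in the gas phase. The blind forecast of -56.0 kcal/mol for the reaction energy in electronic energy between the separate, relaxed molecules of the two sides at ωB97M-V/def2-TZVP//B3LYP-D3(BJ)/def2-SVP in the gas phase lies 19.2 kcal/mol over the calculated value.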